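How far along its path does the saddle point of this rearrangement lie, and does it stand where others of its kind stand?

Let us start with the drawing: `F[C@H:4]([CH2:5][CH:6]=[CH2:3])[CH:1]=[CH2:7]>>F/[CH:4]=[CH:1]/[CH2:7][CH2:3][CH:6]=[CH2:5]`. Read the reactant along its carbon chain. C7 is a terminal methylene carbon, double-bonded to C1; C1 is joined to C4; C4 is joined to C5, a methylene carbon; C5 is joined to C6; and C6 is double-bonded to C3, a second terminal methylene carbon. That makes an open chain of six carbons with a double bond at each end, and all six are reacting atoms. The chain has one substituent, a fluorine atom, and it sits on C4. C4 also bears one hydrogen and is drawn as a stereocentre. Its neighbours in the chain are C1, which bears one hydrogen, and C5, which bears two. C6 bears one hydrogen, while C3 and C7 bear two each. The fluorine therefore sits directly on one end of a bond that must break, and next to it stand the alkene carbon C1 and the methylene carbon C5.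

As drawn, from left to right, this step is a Cope rearrangement.

Now compare the two sides atom by atom. C3-C7 forms, joining the two terminal methylene carbons of the reactant. C5-C4 breaks, parting the methylene carbon C5 from the carbon that carries the fluorine. Four further bonds change their order in the same step. C6-C5 rises to a double bond. C4-C1 rises to a double bond. C3-C6 drops to a single bond. C1-C7 drops to a single bond.

The product is again an open chain of six carbons, now running C4, C1, C7, C3, C6, C5. The fluorine stays on C4, which now stands at one end of the chain, double-bonded to C1, and bears one hydrogen. At the other end, C5 is a terminal methylene carbon, double-bonded to C6. C7 and C3 are the two methylene carbons in the middle. At the saddle point, the six reacting atoms form a ring in the shape of a boat.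

Energies are electronic, at B3LYP-D3(BJ)/def2-SVP in the gas phase, counted from the minimum at the reactant end of the path; how far a bond has come means the share made of its change in Wiberg bond order between the path's two ends. The barrier comes to 41.2 kcal/mol, the reaction energy to +0.2 kcal/mol. The saddle point in numbers: C3-C7 2.22 Å (bond order 0.39) and C5-C4 2.21 Å (bond order 0.38). 50%: so far, on the mean, the two forming and breaking bonds have come at the saddle point; over 509 steps of the class, computed alike, the median is 49%, and the middle eight tenths run from 47% to 53%: this step lies inside that span. Up to a reaction energy of -2.0 kcal/mol, their median, these steps make up the half with the lower reaction energies, with saddle points at a median of 48%; the other half at 50%: in this class the bonds have come less far at the saddle points of the steps with the lower reaction energies; this step is of the half with the higher reaction energies. Beside two other classes computed alike, from the most downhill on, each with its median reaction energy and the median of how far the bonds have come at its saddle points: a 1,3-dipolar cycloaddition of a nitrile sulfide to an alkyne, 205 steps: -75.4 kcal/mol, 18%; a 1,3-dipolar cycloaddition of an azimine to an alkene, 45 steps: -26.9 kcal/mol, 39%; this step's class, 509 steps: -2.0 kcal/mol, 49%. Eight of ten or more of the steps of this step's class keep within 4 points of its median; allow for as much on a next step of the class; less far the lower that next step's reaction energy. This step's barrier is better taken from ωB97M-V/def2-TZVP, which on the same geometries gives 49.1 kcal/mol. At ωB97M-V/def2-TZVP the median reaction energy for the 1,3-dipolar cycloaddition of a nitrile sulfide to an alkyne would be about -83 kcal/mol in place of -75.4 kcal/mol.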